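Next to the metal sit a phosphorus atom, an aryl carbon and a hydroxy oxygen that belongs to a boron centre. Here is the step: `[Pd+:3]([c:6]1cccc(N2C(=O)CN(Cc3ccccc3)C2=S)c1)(<-[P:1](C(C)C)(C(C)C)C(C)C)<-[OH:2][B-:4](O)(O)[c:5]1ccc(F)cc1>>[Pd:3]([c:6]1cccc(N2C(=O)CN(Cc3ccccc3)C2=S)c1)(<-[P:1](C(C)C)(C(C)C)C(C)C)([c:5]1ccc(F)cc1)<-[OH:2][B:4](O)O`

Pd3 carries triisopropylphosphine through P1. The aryl group on Pd3 is a benzene ring attached through C6. Meta to C6, that ring carries a nitrogen of a nonaromatic heterocycle, which also holds a carbonyl, a thiocarbonyl and a second nitrogen with a benzyl group on it. Pd3 has a positive charge in the drawing and B4 a negative one. B4 holds O2, a pair of further hydroxy groups and a para-fluorophenyl ring attached through C5.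

The step is a transmetalation from a bound boronate.

C5 leaves B4 for Pd3. In the end drawing the charges are gone and B4 has three hydroxy groups, with O2 still on Pd3.

The drawing leaves a few things open. Which groups face each other across the metal at the top of the path? How far has the fluorophenyl carbon travelled by then? What happens to the links that hold the boron unit and the phosphine? And what does the step cost?

Take the arrangement around the metal first. At the saddle point C5 stands opposite P1, and O2 opposite C6. At the start the angle C6-Pd3-O2 is 168°, at the saddle point 165°, at the end 170°.

Now follow the moving carbon. At the saddle point Pd3-C5 comes to 2.13 Å; it is 2.34 Å at the start and 2.04 Å at the end. C5-B4 is 1.65 Å at the start and 2.04 Å at the saddle point.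

The boron unit comes next. B4-O2 moves from 1.56 Å through 1.48 Å at the saddle point to 1.40 Å. Pd3-O2 goes from 2.14 Å at the start to 2.17 Å at the saddle point.

Last come the two ligands that ride along. Pd3-P1 is 2.26 Å at the start, 2.33 Å at the saddle point and 2.40 Å at the end. Pd3-C6 goes from 1.97 Å at the start to 1.98 Å at the saddle point and to 1.97 Å at the end.

On to the energies, with the conditions noted first.

All of this is for the gas phase, in electronic energy, with barriers taken from the minimum where the step starts.

OrbMol v2 is a neural network potential trained on ωB97M-V/def2-TZVPD energies and forces; only one starting conformer was followed.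

The profile has a saddle point 12.7 kcal/mol above the start and a return barrier of 17.7 kcal/mol. The step ends 5.0 kcal/mol below where it began.

How the boronate binds, and what follows this step, was not computed.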